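A: The reaction is `CC[NH+:3]([O-:7])[CH2:4]C>>CC[NH:3][O:7][CH2:4]C`. On seeing the structures, the forecaster thought of an ethyl group shifting from nitrogen to the neighbouring oxygen. As drawn, C4-N3 breaks and C4-O7 forms, and the three reacting atoms make a three-membered ring at the saddle point.

B: How did the forecaster reason toward a barrier?

A: The forecaster judged a shift of this kind to be electronically unfavourable. It reasoned that the ethyl fragment would hover over the nitrogen-oxygen bond of a nitroxide-like unit. The barrier was expected to be high, close to the cost of breaking the bond between C4 and N3 outright.

B: Did anything pull the guess down?

A: The forecaster argued that the charge separation in the reactant should weaken that bond, and that the developing nitroxide-like fragment should help as well. It also reasoned that a primary ethyl group would give little support to a radical or cationic centre.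

B: And the geometry?

A: The forecaster pictured C4 sliding across the nitrogen-oxygen bond, and it expected both partial bonds to be strongly stretched. The forecaster thought that the new bond to oxygen would have made only a small part of its change. It assumed a product markedly more stable than the reactant, which should push the transition state toward the reactant side. The guess was an early transition state.

B: Then let us hear where the numbers come from.

The energies are electronic energies at B3LYP-D3/TZVP in the gas phase, each side as the set optimised it: the energies and the saddle point come from the RGD1 data set, which assigned the saddle point to this reaction with a trained classifier and reports no path followed from it at a DFT level. Ours are the bond orders (Wiberg, IAO basis) and the IAO charges, at B3LYP-D3(BJ)/def2-SVP on the set's geometries.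

A: Take the forming bond at the saddle point, where the optimised structure has C4-O7 measuring 1.94 Å at the transition state.

B: The forecast of 2.10 Å for C4-O7 is 0.16 Å longer than the calculated value.

A: The breaking bond comes next, with C4-N3 measuring 1.84 Å. On that distance, the forecast of 2.05 Å for C4-N3 is 0.21 Å longer than the calculated value.

B: What do the bond orders say?

A: The calculation finds a bond order of 0.38 for C4-O7 and a bond order of 0.47 for C4-N3. As shares of the change between reactant and product: C4-O7 stands at 35% of its change in bond order, and C4-N3 stands at 49% of its change in bond order.

B: And the mean of the two?

A: The two forming and breaking bonds have made 42% of their change in bond order on average. As for the position of the saddle point, the blind forecast that the transition state would be early does not hold: the transition state is central.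

B: Now the energies, beginning with the two sides.

A: Reactant and product are separated by a reaction energy of -11.1 kcal/mol. The back reaction faces a 72.9 kcal/mol reverse barrier above the product.

B: How high is the forward climb?

A: The saddle point stands for a barrier of 61.7 kcal/mol above the reactant.

B: The blind forecast of 45.0 kcal/mol for the barrier lies 16.7 kcal/mol under the calculated value.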